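A ketone carbonyl and a formate ester group sit on adjacent carbons of the six-membered carbocycle of the reactant, as drawn in `O=C1CCC[CH2:2][C@H:5]1[O:3][CH:7]=[O:9]>>[OH:9][CH:7]=[O:3].O=C1CCC[CH:2]=[CH:5]1`. As drawn, from left to right, this step is an ester pyrolysis (syn elimination of an acid from a carboxylic or carbonic ester).

The ester oxygen O3 is attached to C5, and C5 is bonded directly to the ketone carbon, so the carbon that bears the ester group is the alpha carbon of the ketone. C5 also carries one hydrogen and is the one stereocentre of the reactant as drawn. Its other ring neighbour, C2, is a methylene carbon that carries H2 and one further hydrogen. Three unlabelled methylene groups link C2 round the ring to the ketone carbon. On the ester side, O3 is bonded to the formyl carbon C7, which bears one hydrogen and a double bond to the carbonyl oxygen O9.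

The H2-C2 bond breaks and the H2-O9 bond forms. The C5-O3 bond breaks in the same step, and the C2-C5 bond rises to a double bond. Within the ester unit, the O3-C7 bond rises to a double bond and the C7-O9 bond drops to a single bond. At the saddle point the reacting atoms form a ring of six atoms: H2, C2, C5, O3, C7 and O9. Two molecules emerge, formic acid and cyclohexenone. The new carbon-carbon double bond of the cyclohexenone stands directly next to the ketone carbon, C2 and C5 each bear one hydrogen, and the stereocentre at C5 is gone.

Both barriers are electronic energies in the gas phase, counted from the reactant at its lowest located minimum, on geometries from B3LYP-D3(BJ)/def2-SVP. The barrier of this step: 48.7 kcal/mol at B3LYP-D3(BJ)/def2-SVP; 54.2 kcal/mol at ωB97M-V/def2-TZVP; the move, +5.5 kcal/mol. The 48 steps of its class computed alike show +4.1 kcal/mol in the median for that change, eight of ten between +3.5 kcal/mol and +5.9 kcal/mol: this step lies inside that span. In eight of ten or more of these steps the class's median, added to the barrier at B3LYP-D3(BJ)/def2-SVP, gave the barrier at ωB97M-V/def2-TZVP to within 1.8 kcal/mol: on a next step of the class computed alike allow for that much. Tried on this step: 52.8 kcal/mol expected, 54.2 kcal/mol found at ωB97M-V/def2-TZVP: off by 1.4 kcal/mol, inside the allowance.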